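`O=[N+]([O-])/[CH:1]=[CH:4]/[CH:9]=[CH2:6].O=C[CH:8]=[CH2:3]`

A formyl group in one reaction, a carbamoyl group in the other: that is the single change, and it stands on C8 of the alkene, `[CH2:3]=[CH:8]C=O` against `[CH2:3]=[CH:8]C(N)=O`. The formyl carbon carries a hydrogen, and the carbamoyl carbon carries an amino group in its place. The other partner, `[CH2:6]=[CH:9]/[CH:4]=[CH:1]/[N+](=O)[O-]`, is common to both reactions. C8 is itself a reacting atom: it gains a bond to C1, the carbon bearing the nitro group, while C3 gains a bond to C6, the methylene end of the diene. Two bonds form, C1-C8 and C6-C3, and a ring of six atoms closes.

What has to be known? Does the swap touch the barrier at all, and in which direction? Does it reach only the new bond at C8, or C6-C3 as well?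

Unless something else is named, an energy here is an electronic energy at ωB97M-V/def2-TZVP on geometries from B3LYP-D3(BJ)/def2-SVP in the gas phase, and a barrier is counted from the separated molecules. In the calculation, from the formyl member to the carbamoyl member the barrier in electronic energy above the separated molecules at ωB97M-V/def2-TZVP//B3LYP-D3(BJ)/def2-SVP in the gas phase goes down by 2.3 kcal/mol, from 16.0 kcal/mol to 13.7 kcal/mol.

That settles the direction and leaves the transition states to be examined. Progress along a bond needs a measure: by bond order is meant the Wiberg bond order in the IAO basis, at B3LYP-D3(BJ)/def2-SVP. The group sits on C8, and the bond to ask about is C1-C8, the new bond at that atom. How long is it in each member? In the optimised structures, C1-C8 at the transition state of the carbamoyl member, 2.44 Å, is shorter than that bond at the transition state of the formyl member, 2.52 Å. Then C6-C3, the new bond at the other end: does it move as well, and what of the progress of each bond? The two members are about the same in the C6-C3 distance, the share of its change in bond order that C6-C3 has made and the share of its change in bond order that C1-C8 has made, all at the transition state.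

Within each member, which of the two new bonds has come further? At the transition state of the formyl member, C1-C8 is less advanced than C6-C3, and C6-C3 is further along than C1-C8 at the transition state of the carbamoyl member. The calculation finds 2.07 Å for C6-C3 and 2.52 Å for C1-C8 at the transition state of the formyl member, and 2.10 Å for C6-C3 and 2.44 Å for C1-C8 at the transition state of the carbamoyl member. Where on the path do the two structures stand? The transition state is early in both members.

Where does each reaction end, once the ring is closed? The reaction energy in electronic energy between the separate, relaxed molecules of the two sides at ωB97M-V/def2-TZVP//B3LYP-D3(BJ)/def2-SVP in the gas phase for the formyl member, -45.4 kcal/mol, is higher than that for the carbamoyl member, -48.0 kcal/mol. The barrier can also be read a second way: the barrier in electronic energy above the separated molecules at B3LYP-D3(BJ)/def2-SVP in the gas phase for the formyl member, 8.6 kcal/mol, is higher than that for the carbamoyl member, 5.6 kcal/mol.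

And the C1-C8 distance beside the barrier?

In this pair the lower barrier in electronic energy above the separated molecules at ωB97M-V/def2-TZVP//B3LYP-D3(BJ)/def2-SVP in the gas phase goes with the shorter C1-C8 distance at the transition state.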